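`C[N:5]=[C:3]=[N:1]Cc1ccccc1.[O:8]=[CH:4][OH:10]`

Question: in this step, does H10 arrive on N5 before the new bond C3-O8 has taken shape, and how high is the barrier on the way?

The reaction as drawn is `C[N:5]=[C:3]=[N:1]Cc1ccccc1.[O:8]=[CH:4][OH:10]>>C[NH:5]/[C:3](=[N:1]/Cc1ccccc1)[O:8][CH:4]=[O:10]`. As drawn, from left to right, this step is an addition of a carboxylic acid to a carbodiimide over a ring of six, giving the O-acylisourea. Partner A is `C[N:5]=[C:3]=[N:1]Cc1ccccc1`, which bears N1, C3 and N5, and partner B is `[O:8]=[CH:4][OH:10]`, which bears C4, O8, H10 and O10.

Start with the structures. C3 is the central carbon of partner A, with a double bond to each of N1 and N5; N1 carries the benzyl group and N5 the methyl group. In partner B, C4 carries a hydrogen, a double bond to O8 and a single bond to O10, and H10 is bonded to O10. Comparing the two sides of the arrow, N5-H10 forms, C3-O8 forms and O10-H10 breaks. O8, the carbonyl oxygen, is the atom that joins C3, and O10, the hydroxyl oxygen, is the atom that gives up H10. Within partner B, O8-C4 drops to a single bond and C4-O10 rises to a double bond. In partner A, N5-C3 drops to a single bond. The reacting atoms run in a closed chain: C3, O8, C4, O10, H10, N5 and back to C3.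

Does an intermediate separate these changes? The path runs in one stage. By bond order is meant the Wiberg bond order in the IAO basis, by charge the IAO charge, at B3LYP-D3(BJ)/def2-SVP.

What does the saddle point look like? The three bonds in play stand with N5-H10 at 1.12 Å and C3-O8 at 2.13 Å and O10-H10 at 1.43 Å at the transition state. How far has each come? N5-H10 has covered 66% of the way to its product bond order, while C3-O8 has covered 23% of the way to its product bond order. O10-H10 has covered 68% of the way to its product bond order. Which bond changes in advance of which? Along the path O10-H10 changes before C3-O8, and along the path O10-H10 and N5-H10 change together. Where between reactant and product does this point lie? On average the three forming and breaking bonds stand at 52% of their change in bond order at the transition state. This is a central transition state.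

Which partner gives up electrons on the way there? Partner A has given up 0.27 e of charge at the transition state, and partner B has taken up 0.27 e of charge at the transition state. For the energies, unless something else is named, an energy here is an electronic energy with zero-point energy at ωB97X-D/def2-SVP on geometries from B3LYP-D3(BJ)/def2-SVP in the gas phase and a barrier is counted from the complex of the two partners. The frontier orbitals come next: the gap from the HOMO of partner A to the LUMO of partner B at B3LYP-D3(BJ)/def2-SVP, 6.5 eV, is smaller than the gap from the HOMO of partner B to the LUMO of partner A at B3LYP-D3(BJ)/def2-SVP, 7.5 eV.

What does each partner pay to reach this shape? The electronic distortion energy of partner A at B3LYP-D3(BJ)/def2-SVP in the gas phase, 14.6 kcal/mol, is smaller than that of partner B, 50.8 kcal/mol. Set against this cost is an electronic interaction energy of -66.8 kcal/mol between the two distorted partners at the transition state at B3LYP-D3(BJ)/def2-SVP in the gas phase.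

How high is the step? The calculation gives a 15.1 kcal/mol barrier above the complex of the two partners, in electronic energy with zero-point energy at ωB97X-D/def2-SVP//B3LYP-D3(BJ)/def2-SVP in the gas phase.

Where does the step end? The path closes with a reaction energy of -5.8 kcal/mol between the minima at the two ends of the path, in electronic energy with zero-point energy at ωB97X-D/def2-SVP//B3LYP-D3(BJ)/def2-SVP in the gas phase.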